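Notes on this one, straight from the drawing: `c1([c:6]c(NC(CN2CCN(C)CC2)=O)c(Cl)cc1Cn1c(=O)oc(n1)-c1ccc(C(F)(F)F)cc1)OC[CH:7]=[CH2:3]>>Clc1c([c:6]2[C@H:7]([CH2:3])COc2c(Cn2c(oc(-c3ccc(cc3)C(F)(F)F)n2)=O)c1)NC(CN1CCN(CC1)C)=O`. C6 is the ring carbon with the open valence, and it carries nothing but its two ring neighbours. One neighbour holds the allyloxy oxygen, the other the amide nitrogen. The chlorine sits one ring position past the amide-bearing carbon, and the methylene carrying the heterocycle sits one position past the oxygen-bearing carbon. On the allyl group, C7 is the inner alkene carbon, joined to the methylene on oxygen, and C3 is the terminal methylene.

The drawing shows a five-membered ring closure by an aryl radical on an allyl group. C7-C6 forms. C3-C7 falls to a single bond, and in the product C3 is the radical carbon, hanging off the new ring at C7.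

Open questions: how long is the forming bond at the saddle point? How far has C3-C7 moved there from its double-bond length? How high is the barrier, and where does the step finish?

For the alkene bond, the calculation yields C3-C7 at 1.32 Å in the path's first minimum. The saddle point shows C7-C6 measuring 2.30 Å at the transition state, alongside C3-C7 measuring 1.35 Å in the transition state. The new ring has C7-C6 of length 1.52 Å at the end of the path, next to C3-C7 measuring 1.49 Å at the product end.

Now the energies: gas-phase free energy (1 atm, 298 K, Grimme's treatment of low modes) is meant, counted from the minimum at the start of the path. The source of the energies and structures is OrbMol v2, which is a neural network potential. The calculation puts the step at a barrier of 4.9 kcal/mol. For the step as a whole there is a reaction energy that comes to -30.6 kcal/mol between the two end minima. The barrier rests on a single initial conformer. The potential aims to copy ωB97M-V/def2-TZVPD.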